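Begin with the drawing and take nothing on trust. The reactant `C/[N:9]=[CH:5]\[C:2](=O)[OH:1]` is an imine bearing a carboxylic acid group. N9 carries a methyl group and is doubly bonded to C5. C5 holds one hydrogen and is singly bonded to C2, the acid carbon. C2 in turn carries a carbonyl oxygen and the hydroxyl oxygen O1. The product `C[N:9]([OH:1])[CH:5]=[C:2]=O` has the same atoms in another arrangement, with the hydroxyl group now sitting on the nitrogen.

What has to happen to get from one drawing to the other? The hydroxyl group travels as a unit. O1-N9 forms and C2-O1 breaks. C5-N9 drops to a single bond, and C2-C5 rises to a double bond, which leaves C2 doubly bonded on both sides, to C5 and to the carbonyl oxygen. The atoms O1, C2, C5 and N9 are joined in a chain in the reactant, so the new bond links the two ends of that chain. At the saddle point the reacting atoms form a ring of four atoms.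

That much is bookkeeping. How high is the barrier for such a shift, and how does the answer depend on the level that is asked? Before any energy can be quoted, its convention has to be fixed: the level is B3LYP-D3(BJ)/def2-SVP in the gas phase and the energies are given in electronic energy, unless something else is named; a barrier is counted from the minimum at the reactant end of the path.

Only one set of structures exists for this step, and every other level evaluates the energies on those structures. What does each of them give for the climb? In the calculation, keeping the structures of the saddle point and of the minima on both sides as B3LYP-D3(BJ)/def2-SVP gave them, the barrier in electronic energy above the minimum at the reactant end of the path in the gas phase is 87.2 kcal/mol at B3LYP-D3(BJ)/def2-SVP, 87.4 kcal/mol at B3LYP/def2-SVP, 95.7 kcal/mol at M06-2X/def2-TZVP and 90.8 kcal/mol at ωB97M-V/def2-TZVP.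

A barrier says nothing yet about where the path ends. What is the energy of the product minimum against the reactant minimum? The geometry's own level gives a reaction energy in electronic energy between the minima at the two ends of the path at B3LYP-D3(BJ)/def2-SVP in the gas phase that comes to 55.4 kcal/mol. Leaving the dispersion term out yields a reaction energy in electronic energy between the minima at the two ends of the path at B3LYP/def2-SVP//B3LYP-D3(BJ)/def2-SVP in the gas phase that comes to 55.0 kcal/mol. The third level returns a reaction energy in electronic energy between the minima at the two ends of the path at M06-2X/def2-TZVP//B3LYP-D3(BJ)/def2-SVP in the gas phase that comes to 54.6 kcal/mol. The fourth level has a reaction energy in electronic energy between the minima at the two ends of the path at ωB97M-V/def2-TZVP//B3LYP-D3(BJ)/def2-SVP in the gas phase that comes to 54.5 kcal/mol.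

Now the differences in the barrier against the geometry's own level, one at a time. What does the dispersion term alone do? Here, at B3LYP-D3(BJ)/def2-SVP, in electronic energy, the D3(BJ) dispersion term moves the barrier, counted from the minimum at the reactant end of the path, by 0.2 kcal/mol, which counts as about the same. What of the next level in the list? For this saddle point, going from B3LYP-D3(BJ)/def2-SVP to M06-2X/def2-TZVP//B3LYP-D3(BJ)/def2-SVP, in electronic energy in the gas phase, raises the barrier, counted from the minimum at the reactant end of the path, by 8.5 kcal/mol. And for the remaining level, going from B3LYP-D3(BJ)/def2-SVP to ωB97M-V/def2-TZVP//B3LYP-D3(BJ)/def2-SVP, in electronic energy in the gas phase, raises the barrier, counted from the minimum at the reactant end of the path, by 3.6 kcal/mol.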